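`C[Si](C)(C)C[C:4]1=[C:8](C#N)[C@H:1]2O[C@@H:3]1[CH:2]=[CH:9]2`

Two bonds have to break, C1-C9 and C3-C2, and no new pair of atoms has to bond: `C[Si](C)(C)C[C:4]1=[C:8](C#N)[C@H:1]2O[C@@H:3]1[CH:2]=[CH:9]2>>C[Si](C)(C)C[c:4]1[c:8](C#N)[cH:1]o[cH:3]1.[CH:9]#[CH:2]`. The step drawn here, read from left to right, is a retro-Diels-Alder loss of an alkyne from a 7-oxanorbornadiene to a furan. The reactant, `C[Si](C)(C)C[C:4]1=[C:8](C#N)[C@@H:1]2[CH:9]=[CH:2][C@H:3]1O2`, is a bicycle: a six-membered carbon ring spanned by one oxygen bridge. That oxygen links C1 and C3, and each of these two bridgehead carbons carries one hydrogen. The ring holds two double bonds as drawn, C8-C4 and C2-C9. C2 and C9 carry one hydrogen each. C8 carries the cyano group. C4 carries the trimethylsilylmethyl group, a methylene joined to a silicon with three methyl groups. On the product side, `C[Si](C)(C)C[c:4]1[cH:3]o[cH:1][c:8]1C#N` is a furan, with a five-membered ring and its two groups on neighbouring carbons. Its ring atoms are the oxygen, C1, C8, C4 and C3. The other product, `[CH:9]#[CH:2]`, is ethyne, made of C2 and C9. Drawn with localised double bonds, the furan changes the carbon framework in three places: C1-C8 rises to a double bond, C4-C3 rises to a double bond, and C8-C4 drops to a single bond. In ethyne, C2-C9 rises to a triple bond. Both levels are run on one set of geometries, from B3LYP-D3(BJ)/def2-SVP; by reaction energy is meant the difference between the separate, relaxed molecules of the two sides; the comparison is of electronic energies in the gas phase. The reaction energy of this step is 16.5 kcal/mol at M06-2X/def2-TZVP, 20.2 kcal/mol at ωB97M-V/def2-TZVP, a shift of +3.7 kcal/mol. In this class, with 242 steps counted, the median shift is +4.5 kcal/mol, with eight of ten between +3.7 kcal/mol and +5.5 kcal/mol; this step, one of those counted, lies at the lower end of that span. For a further step in this class, the estimate of the reaction energy at ωB97M-V/def2-TZVP is the value at M06-2X/def2-TZVP plus 4.5 kcal/mol, allowing 1.0 kcal/mol, as far as that span reaches from the median; such a margin covers the move from one level to the other and says nothing of the error left at the second. Applied to this step, the rule turns 16.5 kcal/mol into 21.0 kcal/mol (plus 4.5 kcal/mol); at ωB97M-V/def2-TZVP the calculation gives 20.2 kcal/mol; the two values lie 0.8 kcal/mol apart, inside the margin.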